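Bonds to make and break in `[Cl:1][C:4][Cl:7].C1COC(C[C:9]#[CH:3])O1>>C1COC(C[C:9]2=[CH:3][C@@:4]2([Cl:1])[Cl:7])O1`: C4-C3 and C4-C9 form, nothing is broken outright, and C3-C9 drops to a double bond. Let me walk through the atoms. C4 is the carbene carbon of `[Cl:1][C:4][Cl:7]`, and as drawn its only neighbours are Cl1 and Cl7. Both chlorines stay on C4 from start to finish. In the alkyne `[CH:3]#[C:9]CC1OCCO1`, C3 is the terminal carbon and keeps its hydrogen. C9 is the internal carbon and carries the methylene that leads to the acetal carbon of the five-membered dioxolane ring. No bond of that ring changes, and neither does the methylene link, so the dioxolane just comes along for the ride. Every species is neutral as drawn.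

Counting neighbours is a quick check on the drawing: C4 goes from two to four, C3 from two to three, and C9 from two to three. Both new bonds end on C4, so this one carbon bridges the two ends of the alkyne. The result is the product `[Cl:1][C:4]1([Cl:7])[CH:3]=[C:9]1CC1OCCO1`, a cyclopropene whose three ring members are C3, C4 and C9. Its double bond lies between C3 and C9, and C4 is the ring corner with both chlorines. The whole change is drawn as a single step, with the two partners on one side and the ring on the other, and no intermediate appears between them. How high is the barrier to this ring closure?

No structure was relaxed in a solvent: each number there rests on single points at the gas-phase geometries and is set against the gas phase; energies are electronic, at B3LYP-D3(BJ)/def2-SVP, the barrier counted from the complex of the two partners; 0.5 kcal/mol or less counts as about the same. For this addition of C4 across the alkyne, the calculation finds a barrier of 1.1 kcal/mol in the gas phase. In the conductor-like model acetonitrile raises the barrier by 0.2 kcal/mol and toluene raises it by 0.1 kcal/mol: both count as about the same as in the gas phase. In SMD acetonitrile lowers the barrier by 0.2 kcal/mol and toluene lowers it by 0.3 kcal/mol: both count as about the same as in the gas phase. Which of the two continuum models is used, the conductor-like one or SMD, moves the barrier by no more than 0.5 kcal/mol for either solvent. By charge is meant the IAO charge. The labelled atoms are Cl1, Cl7 and C4 of the carbene and C3 and C9 of the alkyne; at them C4-C3 and C4-C9 form, C3-C9 drops to a double bond, and Cl1-C4 and C4-Cl7 are drawn as single bonds on both sides. Signs aside, the labelled atoms bear 0.15 e less charge at the transition state than at the reactant end of the path. In every 100 steps computed alike whose labelled atoms bear over 0.10 e less charge, signs aside, at the transition state, acetonitrile in the conductor-like model lowers the barrier in 31, raises it in 33 and leaves it about the same in 36: this step belongs to the 36 with about the same barrier; in SMD acetonitrile leaves this step's barrier about the same.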